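What happens to the bonds in this step, and what margin do I keep on its barrier when a further step of the same class comes up?

Start with the groups on and next to the reacting atoms, as drawn: `C[C:7]([O:1][CH2:2][C:4](c1ccc(Br)cc1)=[CH2:9])=[S:8]>>C[C:7](=[O:1])[S:8][CH2:9][C:4](c1ccc(Br)cc1)=[CH2:2]`. The step drawn here, read from left to right, is a [3,3] rearrangement of an O-allylic thiono compound to the S-allylic thiolo compound, drawn as one step.

In the reactant, C7 carries a methyl group, a double bond to S8 and a single bond to O1. O1 is bonded to the methylene carbon C2, and C2 is bonded to C4. C4 carries the para-bromophenyl group and a double bond to the terminal methylene carbon C9.

On the way to the product, S8-C9 forms and O1-C2 breaks. C7-O1 rises to a double bond and S8-C7 drops to a single bond, which turns the thiocarbonyl group at C7 into a carbonyl group. C2-C4 rises to a double bond and C4-C9 drops to a single bond. C2 is then the terminal methylene carbon, and C9 is the methylene carbon on sulfur.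

Each barrier stands above the reactant at its lowest located minimum; all barriers rest on electronic energies from B3LYP-D3(BJ)/def2-SVP; no structure was relaxed in a solvent model: each such model acts on the gas-phase geometries as they are. The path computed for this step runs through the chair saddle point. In the gas phase this step's barrier is 29.0 kcal/mol; in a conductor-like polarizable continuum model of acetonitrile it is 26.3 kcal/mol: a change of -2.7 kcal/mol. With 367 steps of this class counted, the shifts centre on a median of -1.6 kcal/mol, with eight of ten inside -2.5 kcal/mol to -0.5 kcal/mol; this step is one of the counted; it lies below that span. If a further step of this class is in question, the barrier in the gas phase less 1.6 kcal/mol serves as the estimate of the one in the conductor-like model of acetonitrile; the margin that goes with the estimate is 1.1 kcal/mol, the farthest that the span runs from its median; the margin is as wide as the shift scatters in the class and says nothing of a model's accuracy; more than half of the median shift is margin here (1.1 kcal/mol of 1.6 kcal/mol): the direction carries to a further step, the size much less so. For the step at hand, 29.0 kcal/mol less 1.6 kcal/mol gives 27.4 kcal/mol; the calculation in the conductor-like model of acetonitrile gives 26.3 kcal/mol; the two lie 1.1 kcal/mol apart, inside the margin; with nothing taken off the gap would be 2.7 kcal/mol; the margin goes by the span's longer side, so a step past the end that lies nearer the median may still be inside it.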